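What can be read off the drawings before any energy is asked for? The diene `Cl[C:5]1=[CH:8]C[CH:4]=[CH:6]1` is a five-membered ring that bears chlorine on C5, an inner carbon of the C8, C5, C6, C4 chain. The alkene `[CH2:1]=[C:2](F)C=O` bears a fluorine and an aldehyde group on C2, while C1 is a plain methylene end. Two bonds form, C8-C2 and C4-C1. C5-C6 rises to a double bond, while C5-C8, C4-C6 and C1-C2 drop to single bonds. The reacting atoms make a ring of six at the saddle point, which has the exo shape with the aldehyde carbonyl group s-cis to the C1-C2 double bond, and the product is `O=C[C@]1(F)C[C@H]2C=C(Cl)[C@@H]1C2`.

How high would one put the climb from the structures alone? The forecaster reasoned that the aldehyde group makes the alkene a good acceptor and should ease the addition. It thought that the fluorine on C2 would push the barrier up again. The chlorine was expected to weaken the diene's donor strength slightly. The forecaster judged that the exo shape and the s-cis enal would each add some cost. For the reaction energy, the forecaster argued that trading two pi bonds for two sigma bonds should release much energy.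

Which barrier is meant has to be fixed before a number counts: what follows is electronic energy at ωB97M-V/def2-TZVP on geometries from B3LYP-D3(BJ)/def2-SVP in the gas phase wherever nothing else is named, with each barrier counted from the separated molecules. With that settled, the saddle point stands at a 12.6 kcal/mol barrier in electronic energy above the separated molecules at ωB97M-V/def2-TZVP//B3LYP-D3(BJ)/def2-SVP in the gas phase. On the height of the climb: the blind forecast of 18.0 kcal/mol for the barrier in electronic energy above the separated molecules at ωB97M-V/def2-TZVP//B3LYP-D3(BJ)/def2-SVP in the gas phase lies 5.4 kcal/mol over the calculated value. The blind forecast of -29.0 kcal/mol for the reaction energy in electronic energy between the separate, relaxed molecules of the two sides at ωB97M-V/def2-TZVP//B3LYP-D3(BJ)/def2-SVP in the gas phase lies 3.5 kcal/mol over the calculated value.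

What does the kind of energy do to the same saddle point? As a start, going from electronic energy to electronic energy with zero-point energy at B3LYP-D3(BJ)/def2-SVP in the gas phase raises the barrier, counted from the separated molecules, by 1.8 kcal/mol. Next, going from electronic energy to enthalpy at B3LYP-D3(BJ)/def2-SVP in the gas phase raises the barrier, counted from the separated molecules, by 1.1 kcal/mol. The free energy of activation is the gap in free energy between the saddle point and its starting point, with thermal and entropy terms counted in. In that kind the calculation yields a 27.8 kcal/mol barrier in free energy (harmonic, 1 atm) above the separated molecules at ωB97M-V/def2-TZVP//B3LYP-D3(BJ)/def2-SVP in the gas phase. The other standard state brings a 25.9 kcal/mol barrier in free energy (harmonic, 1 M) above the separated molecules at ωB97M-V/def2-TZVP//B3LYP-D3(BJ)/def2-SVP in the gas phase.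

What do other levels say on the same geometries? Set side by side, on the geometries optimised at B3LYP-D3(BJ)/def2-SVP, the saddle point's and those of the minima on both sides, the barrier in electronic energy above the separated molecules in the gas phase comes to 5.5 kcal/mol at B3LYP-D3(BJ)/def2-SVP, 5.0 kcal/mol at B3LYP-D3(BJ)/6-31G(d), 9.8 kcal/mol at B3LYP-D3(BJ)/def2-TZVP, 9.6 kcal/mol at M06-2X/6-311+G(d,p) and 12.6 kcal/mol at ωB97M-V/def2-TZVP. One question remains, how the low modes are treated, and the answer is a 28.1 kcal/mol barrier in free energy (low modes after Grimme, 1 atm) above the separated molecules at ωB97M-V/def2-TZVP//B3LYP-D3(BJ)/def2-SVP in the gas phase.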